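How much of the new carbon-carbon bond exists at the top of the barrier, and how high is that top? The step as drawn is `FC(F)(F)[C:2]#[N+:7][N-:3][CH:5]=[CH2:4]>>FC(F)(F)[C:2]1=[N:7][N:3]=[CH:5][CH2:4]1`. As drawn, from left to right, this step is a 1,5-electrocyclisation of an N-vinyl nitrile imine.

In the reactant, C2 carries the trifluoromethyl group and is triple-bonded to N7, which bears the formal positive charge. N3 bears the formal negative charge and links N7 to the vinyl unit, with C5 attached to N3 and C4 as the methylene end. The product is a five-membered ring. One bond forms: C2-C4 joins the two ends of the chain. The other drawn changes lie along the chain. C2-N7 is triple in the reactant and double in the product, N3-C5 rises to a double bond, and C5-C4 drops to a single bond. N3-N7 is drawn single on both sides, but does the calculation leave it untouched?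

What has to be known is the state of each of these bonds at the saddle point. The charges are IAO charges and the bond orders are of Wiberg's kind, in the IAO basis, at B3LYP-D3(BJ)/def2-SVP. How close are the two ends there? The optimised structure shows a C2-C4 distance of 2.41 Å at the transition state, set against a C2-C4 distance of 1.50 Å at the product end of the path. How much bond does that distance carry? The structure has a C2-C4 bond order of 0.33 at the transition state, and C2-C4 has covered 26% of the way to its product bond order.

And the chain? The calculation finds an N3-C5 bond order of 1.33 and a C5-C4 bond order of 1.57. Along the nitrogen end it finds a C2-N7 bond order of 2.00 and an N3-N7 bond order of 1.39.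

Does charge shift on the carbons that join? C2 carries a charge of -0.11 e on C2 at the reactant end of the path and a charge of -0.03 e on C2 at the transition state. C4 carries a charge of -0.32 e on C4 at the reactant end of the path and a charge of -0.33 e on C4 at the transition state.

Where on the path does this structure stand? This is an early transition state. As for the course of the step, along the path the bonds change in one stage.

What does reaching it cost? Energies are given in free energy (harmonic, 1 atm) at ωB97M-V/def2-TZVP//B3LYP-D3(BJ)/def2-SVP in the gas phase, unless something else is named, and a barrier is counted from the minimum at the reactant end of the path. How much of the answer depends on the method? With the saddle point and the minima on both sides kept as optimised at B3LYP-D3(BJ)/def2-SVP, the barrier in free energy (harmonic, 1 atm) above the minimum at the reactant end of the path in the gas phase comes to 18.4 kcal/mol at B3LYP-D3(BJ)/def2-SVP, 16.9 kcal/mol at B3LYP/6-31G(d), 16.6 kcal/mol at ωB97X-D/6-311+G(d,p), 17.6 kcal/mol at ωB97X-D/def2-TZVP and 14.8 kcal/mol at ωB97M-V/def2-TZVP.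

Does a continuum solvent shift that barrier? Going from the gas phase to the SMD (solvation model based on density) continuum model of acetonitrile at B3LYP-D3(BJ)/def2-SVP, in electronic energy, lowers the barrier, counted from the minimum at the reactant end of the path, by 1.2 kcal/mol. Going from the gas phase to the SMD (solvation model based on density) continuum model of toluene at B3LYP-D3(BJ)/def2-SVP, in electronic energy, moves the barrier, counted from the minimum at the reactant end of the path, by 0.2 kcal/mol, which counts as about the same.

Where does the step end? The ring closure comes out with a reaction energy in free energy (harmonic, 1 atm) between the minima at the two ends of the path at ωB97M-V/def2-TZVP//B3LYP-D3(BJ)/def2-SVP in the gas phase that comes to -50.6 kcal/mol.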